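How far have the bonds come at the saddle point of this step, `CCC(=O)[C@H:6](C)[c:3]1[n:9][o:4][c:2](=O)[o:5]1>>CCC(=O)[C@H:6](C)[N:9]=[C:3]=[O:5].O=[C:2]=[O:4]`?

Start with the bonds that have to be made and broken. C6-N9 is the new bond. C6-C3 breaks, N9-O4 breaks and C2-O5 breaks. C3-O5 rises to a double bond, and O4-C2 rises to a double bond. That makes one bond formed and three broken, while two others change their order.

The step drawn here, read from left to right, is a loss of carbon dioxide from a dioxazolone to an isocyanate (the Lossen type).

Now let us go through the reactant, `CCC(=O)[C@H:6](C)[c:3]1[n:9][o:4][c:2](=O)[o:5]1`, atom by atom. Its ring has five members: going round, they are C3, N9, O4, C2 and O5, and O5 is bonded back to C3. C2 carries a doubly bonded oxygen outside the ring, an atom with no label of its own. N9 has only its two ring neighbours, C3 and O4. C3 has one substituent outside the ring, and that substituent is C6.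

C6 itself carries a methyl group, a hydrogen and a ketone carbonyl group, and the carbon of that carbonyl also bears an ethyl group. So the group next to the ring is a ketone chain with a stereocentre at C6, and that stereocentre is drawn on both sides of the arrow. The bonds of the methyl, ethyl and ketone groups stand outside the list of bonds that change.

On the right of the arrow the ring is gone, and two molecules stand in its place. One is the isocyanate `CCC(=O)[C@H:6](C)[N:9]=[C:3]=[O:5]`: C6 is bonded to N9, N9 is doubly bonded to C3, and C3 is doubly bonded to O5. The other is carbon dioxide, `O=[C:2]=[O:4]`, built from C2, O4 and the oxygen that stood outside the ring.

Read from left to right, C6 moves with its methyl group, its hydrogen and its ketone chain: it leaves C3 and ends on N9. C3 keeps O5 and N9 and becomes the central atom of the isocyanate. C2 keeps O4 and its outer oxygen and departs as the central atom of carbon dioxide.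

How far a bond has come means the share that it has made of its change in Wiberg bond order between the path's two ends; energies are electronic, at B3LYP-D3(BJ)/def2-SVP, in the gas phase, counted from the minimum at the reactant end of the path. 36.5 kcal/mol up to the saddle point, -44.7 kcal/mol from end to end of the path. The saddle point in numbers: C6-N9 2.22 Å (bond order 0.14), C6-C3 1.57 Å (bond order 0.81), N9-O4 1.92 Å (bond order 0.36) and C2-O5 2.17 Å (bond order 0.18). 44%: so far, on the mean, the four forming and breaking bonds have come at the saddle point; over 255 steps of the class, computed alike, the median is 45%, and the middle eight tenths run from 44% to 46%: this step lies at the lower edge of that span, within a point of its end. Halved at the median of their reaction energies, -46.1 kcal/mol, these steps show a median of 45% at the saddle points of the more downhill half and of 45% in the other half: within a point of each other: in this class the two halves do not part; this step is of the less downhill half. Beside two other classes computed alike, from the most downhill on, each with its median reaction energy and the median of how far the bonds have come at its saddle points: this step's own class, 255 steps: -46.1 kcal/mol, 45%; 57 steps of the kind a 1,3-dipolar cycloaddition of a diazo compound to a nitrile: -9.7 kcal/mol, 33%; 509 steps of the kind a Cope rearrangement: -2.0 kcal/mol, 49%. In this step's class the bonds have come within one point of the class's median in eight of ten or more of the steps: so much to allow for on a next step of the class.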